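`FC(F)(F)[C:7]#[N+:9][N-:2]c1ccccc1.COC[C:6]#[N:3]`

Let us draw the ring of five reacting atoms on the board: C7, N9 and N2 from one partner, C6 and N3 from the other. We write the whole step out beneath it: `FC(F)(F)[C:7]#[N+:9][N-:2]c1ccccc1.COC[C:6]#[N:3]>>COC[c:6]1[n:2](-c2ccccc2)[n:9][c:7](C(F)(F)F)[n:3]1`.

The step drawn here, read from left to right, is a 1,3-dipolar cycloaddition of a nitrile imine to a cyano group.

We take the partners one at a time. In `FC(F)(F)[C:7]#[N+:9][N-:2]c1ccccc1` the carbon C7 carries the trifluoromethyl group and a triple bond to N9; N9 bears the formal positive charge, and N2 bears the formal negative charge and the phenyl ring. In `COC[C:6]#[N:3]` the cyano carbon C6 carries the methoxymethyl group, and N3 is the terminal nitrogen of the cyano group. Two bonds form, C7-N3 and N2-C6. Each joins an end of one partner to an end of the other: C7 and N2 are the ends of the three-atom chain, C6 and N3 the two atoms of the cyano group. In `COC[c:6]1[n:2](-c2ccccc2)[n:9][c:7](C(F)(F)F)[n:3]1` the five atoms stand in one ring, in the order C6, N2, N9, C7, N3, with the phenyl ring on N2, the trifluoromethyl group on C7 and the methoxymethyl group on C6.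

Three things are open: the height of the barrier, the place of the transition state, and the sequence of the two new bonds. Before we put energies on the board, we fix our terms. Unless something else is named, barriers are counted from the complex of the two partners and given in electronic energy, in the gas phase, at B3LYP-D3(BJ)/def2-SVP. Charges are IAO charges and bond orders are Wiberg bond orders in the IAO basis.

We put a finger on C7-N3 and N2-C6: the point at 22% of the stretch of the path in which the bonds change has an electronic energy at B3LYP-D3(BJ)/def2-SVP in the gas phase of 8.3 kcal/mol above the complex of the two partners, with 2.04 Å for C7-N3 (bond order 0.30), 2.47 Å for N2-C6 (0.14).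

How high is the barrier? The calculation arrives at a barrier that comes to 8.3 kcal/mol in electronic energy above the complex of the two partners at B3LYP-D3(BJ)/def2-SVP in the gas phase. Beside it stands a barrier that comes to 10.7 kcal/mol in electronic energy above the complex of the two partners at ωB97M-V/def2-TZVP//B3LYP-D3(BJ)/def2-SVP in the gas phase.

Where does the transition state lie? At the transition state the two forming bonds stand, on average, at 17% of their change in bond order; under 40% counts as early and over 60% as late, so it is early; the per cent of the stretch measures something else, the place on the way.

Do the two new bonds change together or one after the other? Along the path C7-N3 changes before N2-C6.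

At which places on the stretch are they half changed? C7-N3 is half changed at 38% of the stretch of the path in which the bonds change, and N2-C6 is half changed at 66% of that stretch. The path runs in one stage.

We go back to C7-N3 and N2-C6: the point at 100% of the stretch of the path in which the bonds change has an electronic energy at B3LYP-D3(BJ)/def2-SVP in the gas phase of 53.6 kcal/mol below the complex of the two partners, with 1.37 Å for C7-N3 (bond order 1.26), 1.46 Å for N2-C6 (1.16).

The path goes on beyond the point at 100% of that stretch: the energy there is still 23.1 kcal/mol above the minimum at the product end of the path. The calculation gives a reaction energy of -76.7 kcal/mol in electronic energy between the minima at the two ends of the path at B3LYP-D3(BJ)/def2-SVP in the gas phase.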